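Study notes on one step, drawn with its labels: `c1coc(/[N:6]=[CH:9]/[C:5]2=[C:3]([CH3:8])CCC2)c1>>c1coc([NH:6]/[CH:9]=[C:5]2/CCC[C:3]2=[CH2:8])c1`.

On seeing these structures, the forecaster pictured an unbroken chain of five atoms, C8, C3, C5, C9 and N6, with H8 passing over it from one end to the other.

Let me read the drawing properly before going on. The reactant has a five-membered carbon ring with a double bond between C3 and C5. C3 carries the methyl group whose carbon is C8, and C5 carries the imine carbon C9. C9 is double-bonded to N6, and N6 sits on a furyl ring. In the product the former H8 sits on N6, and C8 is an exocyclic methylene end on C3. H8-N6 forms and H8-C8 breaks. C8-C3 rises to a double bond, and so does C5-C9. C3-C5 drops to a single bond, and so does C9-N6. The furyl ring and the three remaining ring carbons are drawn the same on both sides.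

As drawn, from left to right, this step is a [1,5] sigmatropic shift of hydrogen from a methyl group, cis to the imine carbon and facing the lone pair of nitrogen, to the nitrogen of a 1-azadiene, giving a dienamine.

Now the forecaster's route to a barrier. The forecaster reasoned that the five-membered ring would already hold the methyl hydrogens near the nitrogen, so that reaching the transition state should cost little. The forecaster argued that the product gives up a tetrasubstituted ring alkene and an imine for a less substituted exocyclic methylene and an enamine, which should weigh against the step. The forecaster mistook the methyl carbon-hydrogen bond, which is allylic, for an unactivated one, and judged that it would also have to be paid for. The forecaster inferred one barrier figure from these considerations.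

The transition state came next. The forecaster expected the hydrogen to stand roughly midway between carbon and nitrogen. The forecaster reasoned that the breaking bond should be stretched beyond the forming one, since nitrogen-hydrogen bonds would be shorter at equilibrium. The forecaster concluded that this geometry would be central, and it put one distance on each bond.

Now the calculation, height of the climb to begin with. Here the level is ωB97M-V/def2-TZVP//B3LYP-D3(BJ)/def2-SVP in the gas phase, energies are told in electronic energy with zero-point energy and a barrier is measured from the reactant at its lowest located minimum, save where something else is named. The computed path carries a 32.0 kcal/mol barrier at ωB97M-V/def2-TZVP//B3LYP-D3(BJ)/def2-SVP in the gas phase, in electronic energy with zero-point energy, above the reactant at its lowest located minimum. The blind forecast of 36.0 kcal/mol for the barrier in electronic energy with zero-point energy above the reactant at its lowest located minimum at ωB97M-V/def2-TZVP//B3LYP-D3(BJ)/def2-SVP in the gas phase came out 4.0 kcal/mol too high.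

For the step as a whole, the calculation has a 10.7 kcal/mol reaction energy at ωB97M-V/def2-TZVP//B3LYP-D3(BJ)/def2-SVP in the gas phase, in electronic energy with zero-point energy, between the reactant and the product, each at its lowest located minimum. The path has a single stage.

Geometry next, starting on the carbon side of the moving hydrogen. The optimised reactant has an H8-C8 distance of 1.10 Å at the reactant end of the path. The transition state stands at an H8-C8 distance of 1.43 Å at the transition state. The forecast of 1.40 Å for H8-C8 came out 0.03 Å too short, which counts as a hit.

Over to the nitrogen side. The same structure has an H8-N6 distance of 1.31 Å. The forecast of 1.32 Å for H8-N6 came out 0.01 Å too long, which counts as a hit. The finished bond stands at an H8-N6 distance of 1.01 Å at the product end of the path.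

By bond order is meant the Wiberg bond order in the IAO basis, by charge the IAO charge, at B3LYP-D3(BJ)/def2-SVP. I want charges on the atoms that trade the hydrogen, taken as pairs. The moving hydrogen carries 0.16 e on H8 at the reactant end of the path and 0.22 e on H8 at the transition state. The methyl carbon carries -0.40 e on C8 at the reactant end of the path and -0.46 e on C8 at the transition state. The nitrogen carries -0.28 e on N6 at the reactant end of the path and -0.27 e on N6 at the transition state.

Then the bond orders. The two bonds to the moving hydrogen show a bond order of 0.45 for H8-N6 and a bond order of 0.42 for H8-C8. One pair of chain bonds shows a bond order of 1.36 for C8-C3 and a bond order of 1.39 for C5-C9. The other pair of chain bonds shows a bond order of 1.37 for C3-C5 and a bond order of 1.40 for C9-N6.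

How far have the bonds to the hydrogen come? H8-N6 has covered 51% of the way to its product bond order, and H8-C8 has covered 55% of the way to its product bond order. On average the two forming and breaking bonds stand at 53% of their change in bond order. On the look of the transition state: the blind forecast that the transition state would be central holds: the transition state is central.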